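`C[c:8]1[n:5][n:6][n:3](-c2ccc(C3CCC3)cc2)[n:4]1`

Which bonds change in this step, and how high is its barrier? The ring carbon C8 bears a methyl group, and N3 bears a phenyl ring that carries a cyclobutyl group para to N3; the other three ring atoms, N4, N5 and N6, bear only their ring bonds. The reaction as drawn is `C[c:8]1[n:5][n:6][n:3](-c2ccc(C3CCC3)cc2)[n:4]1>>C[C:8]#[N+:4][N-:3]c1ccc(C2CCC2)cc1.[N:5]#[N:6]`. As drawn, from left to right, this step is a loss of dinitrogen from a 2,5-disubstituted tetrazole to a nitrile imine.

The reactant is a five-membered ring of one carbon and four nitrogens, closed in the order C8, N5, N6, N3, N4. Its two substituents stand on ring atoms that are not neighbours: N4 lies between C8 and N3 and is bonded to both. N5 and N6 lie side by side on the other arc of the ring, and this pair leaves as dinitrogen. Two ring bonds break: C8-N5 and N3-N6. Each of them joins the leaving pair to an atom that bears a substituent. The link N6-N5 stays in place, and in the product it is the triple bond of dinitrogen. The three atoms C8, N4 and N3 stay linked as an open chain, so the ring is gone and one molecule has become two. In that chain C8-N4 is a triple bond, and C8 now has N4 and its methyl group as its only neighbours. N4 now bears a formal positive charge, and N3, still holding its phenyl ring, bears a formal negative charge. The cyclobutyl group appears on the product side as it stood in the reactant.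

Both barriers are electronic energies in the gas phase, counted from the reactant at its lowest located minimum, on geometries from B3LYP-D3(BJ)/def2-SVP. The barrier of this step: 39.5 kcal/mol at B3LYP-D3(BJ)/def2-SVP; 36.3 kcal/mol at B3LYP-D3(BJ)/def2-TZVP; the move, -3.2 kcal/mol. Eight of ten of the 125 steps of its class computed alike show a move between -3.8 kcal/mol and -3.2 kcal/mol, with a median of -3.5 kcal/mol: this step lies at the upper edge of that span. Add the class's median to a barrier at B3LYP-D3(BJ)/def2-SVP: in eight of ten or more of these steps the sum lay within 0.3 kcal/mol of the barrier at B3LYP-D3(BJ)/def2-TZVP; on a next step of the class allow for as much. For this step the sum is 36.0 kcal/mol and the barrier at B3LYP-D3(BJ)/def2-TZVP 36.3 kcal/mol: 0.3 kcal/mol apart, within the allowance.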